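Student: What changes in this step, and how high is its barrier?

Tutor: Start with what sits at the reacting atoms in the reaction as drawn, `O=C1CC[N+:2](=[CH2:3])[N-:4]1.c1cncc([C:1]#[CH:5])c1>>O=C1CC[N:2]2[CH2:3][C:1](c3cccnc3)=[CH:5][N:4]12`. As drawn, from left to right, this step is a 1,3-dipolar cycloaddition of an azomethine imine to an alkyne.

The azomethine imine is a five-membered ring of two nitrogens and three carbons. N2 carries the positive charge, and a double bond joins it to C3, an exocyclic methylene with two hydrogens. N4 carries the negative charge; it is bonded to N2 on one side and to the ring's carbonyl carbon on the other. The alkyne is a pyridine with an ethynyl group meta to the ring nitrogen. C1 is the alkyne carbon bonded to the pyridine ring, and C5 is the terminal carbon with one hydrogen.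

Two bonds form. C3-C1 joins the methylene carbon to the alkyne carbon that bears the pyridine ring, and N4-C5 joins the negatively charged nitrogen to the terminal carbon. C3-N2 drops to a single bond, and C1-C5 drops from a triple to a double bond.

The product holds a new five-membered ring, which shares the nitrogen-nitrogen bond with the ring of the azomethine imine. N2 and N4 are now neutral, C3 is a ring methylene, and C1 and C5 are the alkene carbons of the new ring, C1 with the pyridine ring and C5 with its hydrogen.

Barriers from the separated molecules, in electronic energy, in the gas phase, on geometries optimised at B3LYP-D3(BJ)/def2-SVP. This step's barrier is 6.2 kcal/mol at B3LYP-D3(BJ)/def2-SVP and 10.4 kcal/mol at B3LYP-D3(BJ)/def2-TZVP: it moves by +4.2 kcal/mol. In its class 392 steps are computed alike, median move +4.2 kcal/mol; between +3.2 kcal/mol and +5.2 kcal/mol fall eight of ten moves: this step lies inside that span. An estimate for a next step of the class computed alike: its barrier at B3LYP-D3(BJ)/def2-SVP and the class's median on top, 1.0 kcal/mol either way, for the barrier at B3LYP-D3(BJ)/def2-TZVP; eight of ten or more of the counted steps bear that out. If nothing is added, this step's barrier at B3LYP-D3(BJ)/def2-SVP is 4.2 kcal/mol off the one at B3LYP-D3(BJ)/def2-TZVP; the median puts the sum at 10.4 kcal/mol, a distance of 0.0 kcal/mol: within the allowance. This step is itself among the 392 steps counted.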